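Which bonds have to be made and broken, and between which labelled atoms, in `[N-:6]=[N+:5]=[O:9].C[C:2]#[C:8]c1cccc(Cl)c1>>C[c:2]1[n:6][n:5][o:9][c:8]1-c1cccc(Cl)c1`? The step drawn here, read from left to right, is a 1,3-dipolar cycloaddition of nitrous oxide to an alkyne.

O9-C8 and N6-C2 are the two new bonds of the product side. No atom leaves its partner in the drawing, and what is gone is multiple bonding: O9-N5 drops to a single bond, and the triple bond C8-C2 is lost.

What are the two molecules on the left? One is nitrous oxide, a chain of three atoms, with N6 doubly bonded to N5 and N5 doubly bonded to O9. N6 carries the formal negative charge and the middle atom N5 the formal positive charge. The other is an alkyne, with C2 and C8 as the two carbons of its triple bond.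

What sits at the reacting atoms? C2 carries a methyl group. C8 carries a benzene ring with a chlorine atom meta to the point of attachment. O9 and N6, the ends of the chain, carry no further group.

What stands on the right? One neutral molecule, built on a five-membered ring that runs C2, N6, N5, O9, C8 and closes back to C2.

Reaction energies are differences between the separate, relaxed molecules of the two sides; the two levels differ in how the energy is computed, not in the structures: the geometries are those of B3LYP-D3(BJ)/def2-SVP; all energies are electronic energies in the gas phase. This step's reaction energy reads -38.1 kcal/mol at B3LYP/def2-SVP and -43.6 kcal/mol at B3LYP-D3(BJ)/def2-SVP; that is a shift of -5.5 kcal/mol. In this class, with 119 steps counted, shifts run from -6.0 kcal/mol to -3.9 kcal/mol in eight cases of ten, with a median of -4.3 kcal/mol; among those counted, this step lies inside that span. With a further step of this class in hand, take 4.3 kcal/mol off the value at B3LYP/def2-SVP, and the result estimates that step's reaction energy at B3LYP-D3(BJ)/def2-SVP, give or take 1.7 kcal/mol, as far as that span reaches from the median; that margin is on the change of level alone. Worked on this step, -38.1 kcal/mol less 4.3 kcal/mol makes -42.4 kcal/mol; the value computed at B3LYP-D3(BJ)/def2-SVP is -43.6 kcal/mol, a gap of 1.2 kcal/mol, inside the margin; taken over unchanged, the value at B3LYP/def2-SVP would lie 5.5 kcal/mol from the one at B3LYP-D3(BJ)/def2-SVP.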